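A: Start from the drawing, `C=[C:7](N)[C:4](=[O:1])/[C:2](O)=[CH:8]\N`. The carbonyl carbon C4 carries O1 and stands between two alkene carbons. On one side is C7, which bears an amino group and a terminal methylene end. On the other side is C2, which bears a hydroxyl group and is doubly bonded to C8, a carbon with one hydrogen and an amino group.

B: And the product?

A: `C=[C:7](N)[CH:8](N)[C:2](O)=[C:4]=[O:1]`. C7 has left C4 and now sits on C8. In bond terms, C4-C7 breaks and C7-C8 forms. C2-C8 drops to a single bond, and C4-C2 rises to a double bond, so C4 ends doubly bonded on both sides, to C2 and to O1.

B: So the aminovinyl group moves across the three-carbon chain from C4 to C8. Which atoms make up the ring at the saddle point?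

A: Four of the five labelled atoms form a ring there: C7, C4, C2 and C8. O1 is outside it, and so is the C4-O1 bond.

B: Two questions, then. How high is the climb for such a shift, and how does that number depend on the level chosen for the energy?

A: The convention comes before any number: unless something else is named, an energy here is an electronic energy at B3LYP-D3(BJ)/def2-SVP in the gas phase, and a barrier is counted from the minimum at the reactant end of the path. The saddle point and the minima on both sides of it were optimised at that level; every other level is a single point on those structures.

B: Begin with the geometry's own level.

A: The calculation finds a barrier in electronic energy above the minimum at the reactant end of the path at B3LYP-D3(BJ)/def2-SVP in the gas phase that comes to 69.7 kcal/mol. For the energy of the step it returns a reaction energy in electronic energy between the minima at the two ends of the path at B3LYP-D3(BJ)/def2-SVP in the gas phase that comes to 24.2 kcal/mol.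

B: Next, the same name minus the dispersion term?

A: There the step has a barrier in electronic energy above the minimum at the reactant end of the path at B3LYP/def2-SVP//B3LYP-D3(BJ)/def2-SVP in the gas phase that comes to 70.0 kcal/mol. As for the shift, going from B3LYP-D3(BJ)/def2-SVP to B3LYP/def2-SVP//B3LYP-D3(BJ)/def2-SVP, in electronic energy in the gas phase, moves the barrier, counted from the minimum at the reactant end of the path, by 0.3 kcal/mol, which counts as about the same. The ends of the path are separated by a reaction energy in electronic energy between the minima at the two ends of the path at B3LYP/def2-SVP//B3LYP-D3(BJ)/def2-SVP in the gas phase that comes to 24.3 kcal/mol.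

B: Now the two triple-zeta levels, one at a time.

A: The single points yield a barrier in electronic energy above the minimum at the reactant end of the path at M06-2X/def2-TZVP//B3LYP-D3(BJ)/def2-SVP in the gas phase that comes to 68.8 kcal/mol. Against the geometry's own level, going from B3LYP-D3(BJ)/def2-SVP to M06-2X/def2-TZVP//B3LYP-D3(BJ)/def2-SVP, in electronic energy in the gas phase, moves the barrier, counted from the minimum at the reactant end of the path, by 0.9 kcal/mol, which counts as about the same. The companion number is a reaction energy in electronic energy between the minima at the two ends of the path at M06-2X/def2-TZVP//B3LYP-D3(BJ)/def2-SVP in the gas phase that comes to 19.5 kcal/mol.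

B: And the remaining level?

A: Its reaction energy comes as a reaction energy in electronic energy between the minima at the two ends of the path at ωB97M-V/def2-TZVP//B3LYP-D3(BJ)/def2-SVP in the gas phase that comes to 18.9 kcal/mol. For the climb it has a barrier in electronic energy above the minimum at the reactant end of the path at ωB97M-V/def2-TZVP//B3LYP-D3(BJ)/def2-SVP in the gas phase that comes to 68.3 kcal/mol. On the shift, going from B3LYP-D3(BJ)/def2-SVP to ωB97M-V/def2-TZVP//B3LYP-D3(BJ)/def2-SVP, in electronic energy in the gas phase, lowers the barrier, counted from the minimum at the reactant end of the path, by 1.4 kcal/mol.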